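Which bonds have to change in the step `CC(=O)c1ccc(/[N:5]=[CH:3]/[CH:1]=[CH:8]\[CH3:7])cc1>>CC(=O)c1ccc([NH:5]/[CH:3]=[CH:1]\[CH:8]=[CH2:7])cc1`, and what stands at the reacting atoms on each side?

The bond H7-N5 has to be made, and the bond H7-C7 has to be broken. As drawn, from left to right, this step is a [1,5] sigmatropic shift of hydrogen from a methyl group, cis to the imine carbon and facing the lone pair of nitrogen, to the nitrogen of a 1-azadiene, giving a dienamine. The reactant `[CH3:7]/[CH:8]=[CH:1]\[CH:3]=[N:5]\c1ccc(C(C)=O)cc1` is the azadiene: N5 is doubly bonded to C3 and singly bonded to a benzene ring that carries an acetyl group para to it. C3 bears one hydrogen and is joined to C1; C1 is doubly bonded to C8, and C8 is joined to C7, the methyl carbon that holds H7 and two further hydrogens. Across the double bond between C3 and N5, the ring stands trans to C1. The product `[CH2:7]=[CH:8]/[CH:1]=[CH:3]\[NH:5]c1ccc(C(C)=O)cc1` is the dienamine, in which N5 holds the former H7, the ring and C3 by single bonds. C3-N5 drops to a single bond, and C1-C3 rises to a double bond. C8-C1 drops to a single bond, and C7-C8 rises to a double bond, with C7 now a methylene end bearing two hydrogens. Across C1-C3, N5 and C8 stand cis as drawn.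

Each reaction energy is taken between the reactant and the product, each at its lowest located minimum; the two levels differ in how the energy is computed, not in the structures: the geometries are those of B3LYP-D3(BJ)/def2-SVP; the comparison is of electronic energies in the gas phase. This step's reaction energy reads 0.3 kcal/mol at M06-2X/def2-TZVP and 1.8 kcal/mol at ωB97M-V/def2-TZVP: a shift of +1.5 kcal/mol. Within the class, over 193 counted steps, the same change of level shifts the reaction energy by +1.1 kcal/mol in the median, by +0.6 kcal/mol to +1.5 kcal/mol in eight of ten; among those counted, this step lies at the upper end of that span. Given a further step of the class, the class's rule gives that step's reaction energy at ωB97M-V/def2-TZVP as the one at M06-2X/def2-TZVP plus 1.1 kcal/mol; 0.5 kcal/mol is the margin (how far that span reaches from its median); what the margin covers is the shift's spread among the counted steps, not the error of either level. For this step the rule yields 0.3 kcal/mol plus 1.1 kcal/mol, that is 1.4 kcal/mol, against 1.8 kcal/mol at ωB97M-V/def2-TZVP; the two values lie 0.4 kcal/mol apart, inside the margin; the rule aside, 1.5 kcal/mol separates the value at M06-2X/def2-TZVP from the value at ωB97M-V/def2-TZVP.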